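The bonds that have to change in `O=[C:5]1[CH:1]=[C:7](C2CC2)[C@@H:4]1F>>O=[C:5]=[CH:1]/[C:7](C1CC1)=[CH:4]\F` are C5-C4, C5-C1, C7-C4 and C1-C7. All four lie in the four-membered ring of the reactant, which runs from C5 through C1, C7 and C4 and back to C5. C5 carries the carbonyl oxygen, C1 a hydrogen, C7 the cyclopropyl group, and C4 a hydrogen and the fluorine.

Which of these bonds is lost? C5-C4 breaks. It is the one single bond between the carbonyl carbon and the fluorine-bearing carbon. One bond breaks and none forms, so the ring opens, and the four ring carbons become a chain that runs C5, C1, C7, C4.

What becomes of the other three bonds? C5-C1 rises to a double bond. C5 keeps its oxygen, so it ends with two double bonds, one on each side, and the chain ends in a ketene. C7-C4 rises to a double bond as well. C1-C7 drops to a single bond. The reactant's one carbon-carbon double bond has given way to two in the product, and these two are joined through C1-C7.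

What stays as it was? The cyclopropyl group remains on C7, its own three-membered ring untouched, and the fluorine remains on C4. C4 is a stereocentre in the reactant. In the product it is a doubly bonded carbon with one hydrogen and the fluorine, and as drawn the fluorine lies on the same side of the double bond between C7 and C4 as C1.

How high is the barrier to breaking C5-C4?

Energies are electronic, at B3LYP-D3(BJ)/def2-SVP; the barrier is counted from the minimum at the reactant end of the path; each number in a solvent rests on single points at the gas-phase geometries and is set against the gas phase; 0.5 kcal/mol or less counts as about the same. For this ring opening the calculation finds a barrier of 33.7 kcal/mol in the gas phase.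

Acetonitrile raises the barrier by 1.7 kcal/mol in the conductor-like model and raises it by 2.3 kcal/mol in SMD. Toluene raises the barrier by 0.9 kcal/mol in the conductor-like model and raises it by 1.7 kcal/mol in SMD. Acetonitrile leaves the barrier 0.8 kcal/mol above where toluene leaves it, both in the conductor-like model.

By charge is meant the IAO charge. The labelled atoms are the four ring carbons C5, C1, C7 and C4 of the reactant as drawn, and the bonds that change at them are C5-C4, which breaks, C5-C1 and C7-C4, which rise to double bonds, and C1-C7, which drops to a single bond. The labelled atoms bear about as much charge, whatever its sign, at the transition state as at the reactant end of the path. In every 100 steps computed alike whose labelled atoms bear about as much charge, signs aside, at the transition state, acetonitrile in the conductor-like model lowers the barrier in 51, raises it in 16 and leaves it about the same in 33: this step belongs to the 16 with the higher barrier; in SMD acetonitrile raises this step's barrier.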